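On seeing `C[C@@]1(C#N)CN1` and `[C-]#[N+][C@]1(C)CN1`, the forecaster thought of a cyano group that would slide sideways across the ring carbon. The labelled reaction is `C[C@@:8]1([C:4]#[N:9])CN1>>C[C@@:8]1([N+:9]#[C-:4])CN1`. C8 is the quaternary carbon of a three-membered ring that holds one nitrogen; it also carries a methyl group and the cyano group. In the step, C8-C4 breaks and C8-N9 forms, so the cyano group stays on the same carbon but turns round. C8, C4 and N9 make up a ring of three atoms at the transition state.

The forecaster pictured a triangular arrangement in which both distances to C8 would be stretched. It reasoned that the cyano unit would be held there by an interaction spread over the three atoms. The forecaster judged such a shift to be demanding, because the triple bond should keep its linear character and the carbon end should give up its bond to C8 only reluctantly. The forecaster argued that the methyl group and the lone pair of the ring nitrogen could steady some positive character on C8. It expected this to ease the climb, and it expected the small ring to resist flattening at C8 and so to take back part of that help. The new bond was expected to stay clearly beyond a normal single bond at the top of the path. The old bond was expected to be stretched past its resting value there. As for the place of the transition state along the path, the forecaster guessed central.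

Now to the calculation, geometry to begin with. On the way the path is laid out, the path runs in one stage. The starting nitrile has C8-C4 at 1.45 Å at the reactant end of the path, and the isonitrile has C8-N9 at 1.41 Å at the product end of the path. Between these two minima the calculation gives a saddle point with lengths of 1.91 Å for C8-N9 and 1.78 Å for C8-C4 at the transition state.

How much bonding is left in that triangle is a question for bond orders and charges. For these, the bond orders are of Wiberg's kind, in the IAO basis and the charges are IAO charges, at B3LYP-D3(BJ)/def2-SVP. The calculation finds C8-C4 with a bond order of 0.54 at the transition state and C8-N9 with a bond order of 0.38. Counted as progress, the two forming and breaking bonds have made 43% of their change in bond order on average.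

The forecaster's thought about positive character on C8 can be set beside the charges. The calculation gives 0.09 e on C8 at the reactant end of the path and 0.10 e on C4. At the top of the path it gives 0.22 e on C8 at the transition state, -0.11 e on C4 and -0.21 e on N9.

That leaves the energies. For these, the level is ωB97M-V/def2-TZVP//B3LYP-D3(BJ)/def2-SVP in the gas phase and the energies are given in electronic energy, unless something else is named; a barrier is counted from the minimum at the reactant end of the path. The calculation gives a barrier of 57.2 kcal/mol in electronic energy above the minimum at the reactant end of the path at ωB97M-V/def2-TZVP//B3LYP-D3(BJ)/def2-SVP in the gas phase. Across the three functionals that were tried, the same saddle point gives a barrier in electronic energy above the minimum at the reactant end of the path in the gas phase of 61.4 kcal/mol at B3LYP-D3(BJ)/def2-SVP, 58.3 kcal/mol at M06-2X/def2-TZVP and 57.2 kcal/mol at ωB97M-V/def2-TZVP. For the step as a whole the calculation gives a reaction energy of 18.4 kcal/mol in electronic energy between the minima at the two ends of the path at ωB97M-V/def2-TZVP//B3LYP-D3(BJ)/def2-SVP in the gas phase.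

The guesses can now be taken one by one. On the new bond, the blind forecast of 1.95 Å for C8-N9 at the transition state came out 0.04 Å too long, which counts as a hit. On the old bond, the forecast of 1.85 Å for C8-C4 came out 0.07 Å too long, which counts as a hit. On where the saddle point lies along the path, the blind forecast that the transition state would be central holds: the transition state is central. On the height of the climb, the blind forecast of 50.0 kcal/mol for the barrier in electronic energy above the minimum at the reactant end of the path at ωB97M-V/def2-TZVP//B3LYP-D3(BJ)/def2-SVP in the gas phase came out 7.2 kcal/mol too low.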